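Start with the bonds you have to make and break, named by their labelled atoms, in this reaction: `[CH:9]#[N+:5][O-:2].CC[C:6]#[C:8]C(=O)OC>>CC[c:6]1[o:2][n:5][cH:9][c:8]1C(=O)OC`. The step drawn here, read from left to right, is a 1,3-dipolar cycloaddition of a nitrile oxide to an alkyne. What are the two molecules on the left? One is the nitrile oxide `[CH:9]#[N+:5][O-:2]`. In it, C9 carries a single hydrogen and is joined to N5 by a triple bond, and N5, with a formal positive charge, is joined by a single bond to O2, with a formal negative charge. The other is the alkyne `CC[C:6]#[C:8]C(=O)OC`, whose triple bond is C8-C6. What sits at its two ends? C6 carries an ethyl group, and C8 carries a methyl ester group.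

Which bonds have to be made? There are two: C9-C8 forms, joining the carbon of the nitrile oxide to the ester-bearing alkyne carbon, and O2-C6 forms, joining the oxygen to the ethyl-bearing alkyne carbon. Which bonds have to be broken? As drawn, none breaks outright, and every atom on the left is still there on the right. Now look at the two triple bonds, C9-N5 and C8-C6: on the right, each is drawn as a bond of a ring. At the saddle point, the reacting atoms C9, N5, O2, C6 and C8 form a ring of five atoms.

What is new in the product, `CC[c:6]1[o:2][n:5][cH:9][c:8]1C(=O)OC`? It has a ring of five atoms, closed by the new bonds C9-C8 and O2-C6. O2 now bears C6 as well as N5, and the formal charges of the left side are absent. Counted from the separated molecules: electronic energies, gas phase, geometries from B3LYP-D3(BJ)/def2-SVP throughout. From B3LYP/def2-SVP to B3LYP-D3(BJ)/def2-SVP this step's barrier goes from 14.9 kcal/mol to 9.5 kcal/mol: by -5.4 kcal/mol. Among the 111 steps of its class computed alike the median move is -6.8 kcal/mol; between -8.5 kcal/mol and -5.2 kcal/mol lie eight of ten: this step lies inside that span. For a next step of this class computed alike: add the class's median to the barrier at B3LYP/def2-SVP and allow for 1.7 kcal/mol: in eight of ten or more of these steps the sum lay that near the barrier at B3LYP-D3(BJ)/def2-SVP. For this step too the sum came within the allowance: 8.1 kcal/mol, 1.4 kcal/mol from its barrier at B3LYP-D3(BJ)/def2-SVP; without the median added the miss is 5.4 kcal/mol; this step is one of the 111 steps counted.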